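`O=c1o[c:3](C(F)(F)F)[cH:7][cH:1][cH:5]1.C[C:8]#[CH:4]`

Two new bonds have to be made, C5-C8 and C3-C4, and no bond is drawn as broken. The reaction as drawn is `O=c1o[c:3](C(F)(F)F)[cH:7][cH:1][cH:5]1.C[C:8]#[CH:4]>>C[C:8]1=[CH:4][C@:3]2(C(F)(F)F)OC(=O)[C@H:5]1[CH:1]=[CH:7]2`. On the left stand the pyrone `O=c1cccc(C(F)(F)F)o1` and the alkyne `C#CC`. As drawn, from left to right, this step is a Diels-Alder reaction of a 2-pyrone with an alkyne.

Start with the labels, since a mix-up here spoils everything that comes next. The pyrone is a six-membered ring. C3 carries the trifluoromethyl group and is bonded to the ring oxygen, while C5 carries a hydrogen and is bonded to the carbonyl carbon. Going round the ring either way, two atoms lie between C3 and C5: C7 and C1 on one side, the ring oxygen and the carbonyl carbon on the other. On the alkyne, C4 carries the hydrogen and C8 carries the methyl group. So the end of the alkyne with the hydrogen goes to the carbon with the trifluoromethyl group, and the end with the methyl group goes to the carbon next to the carbonyl.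

The drawn product shows what else has to change. C7-C3 and C5-C1 drop to single bonds. C1-C7 rises to a double bond. C8-C4 is a triple bond on the left and a double bond on the right. C3 and C5 end up joined by three bridges, and the ester group remains as one of them. Both carbons are drawn as stereocentres in the product.

The drawings take us that far, and the rest is work for the calculation. Energies are given in electronic energy at B3LYP-D3(BJ)/def2-SVP in the gas phase, unless something else is named, and a barrier is counted from the complex of the two partners. The bond orders are of Wiberg's kind, in the IAO basis and the charges are IAO charges. The path has a single stage.

The atoms to watch on the climb are C5 and C8, and C3 and C4: at 24% of the stretch of the path in which the bonds change the electronic energy at B3LYP-D3(BJ)/def2-SVP in the gas phase is 21.6 kcal/mol above the complex of the two partners, with C5-C8 at 2.53 Å (bond order 0.13), C3-C4 at 2.28 Å (0.20).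

Where does the transition state lie? The transition state comes at 39% of the stretch of the path in which the bonds change.

How high does it stand? The calculation gives a barrier in electronic energy above the complex of the two partners at B3LYP-D3(BJ)/def2-SVP in the gas phase that comes to 24.7 kcal/mol. Right beside it stands a barrier in electronic energy above the complex of the two partners at ωB97M-V/def2-TZVP//B3LYP-D3(BJ)/def2-SVP in the gas phase that comes to 26.9 kcal/mol.

How far have the two forming bonds come at that point? The two forming bonds have made 34% of their change in bond order at the transition state, on average: by that measure (under 40% early, over 60% late) it is early; where it lies on the way, in per cent of the stretch, is another measure.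

Back to the same four carbons, C5 and C8, C3 and C4: at 75% of the stretch of the path in which the bonds change the electronic energy at B3LYP-D3(BJ)/def2-SVP in the gas phase is 1.0 kcal/mol above the complex of the two partners, with C5-C8 at 1.97 Å (bond order 0.71), C3-C4 at 1.71 Å (0.86). The point at 75% of that stretch is not the path's end: its energy stands 33.0 kcal/mol above the minimum at the product end of the path. The step comes with a reaction energy in electronic energy between the minima at the two ends of the path at B3LYP-D3(BJ)/def2-SVP in the gas phase that comes to -32.0 kcal/mol.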